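What exactly do we mean by the barrier of this step, and how high is it?

Let us begin with the drawing: `C1C[C:6](=[CH2:3])[C:9]1=[CH2:1].C1COC([CH:8]=[O:7])O1>>C1COC([C@@H:8]2[CH2:1][C:9]3=[C:6](CC3)[CH2:3][O:7]2)O1`. C1 and C3 are methylene ends, sitting on C9 and C6, and those two carbons are neighbours in a four-membered ring. C8 is the aldehyde carbon, with O7 as its oxygen, and it carries a five-membered ring that holds two oxygens. C1-C8 forms and C3-O7 forms, and a six-membered ring closes. C9-C6 rises to a double bond, while C1-C9, C6-C3 and C8-O7 each drop to a single bond. The step drawn here, read from left to right, is a hetero-Diels-Alder reaction of a diene with a heterodienophile.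

The forecaster reasoned that a carbonyl group would be a weaker partner than an activated alkene. The forecaster thought that this aldehyde would get no conjugative activation from its ring, so it expected a barrier above that of a simple formaldehyde addition. The forecaster also reasoned that turning two pi bonds into two sigma bonds would release energy. It expected that gain to be reduced by the strong carbonyl pi bond and by pushing the remaining double bond into the four-membered ring. The forecaster concluded that the step would be moderately exothermic.

Now we need a convention for the count: unless something else is named, an energy here is an electronic energy at ωB97M-V/def2-TZVP on geometries from B3LYP-D3(BJ)/def2-SVP in the gas phase and a barrier is counted from the separated molecules. The calculation gives an 18.3 kcal/mol barrier above the separated molecules, in electronic energy at ωB97M-V/def2-TZVP//B3LYP-D3(BJ)/def2-SVP in the gas phase. The blind forecast of 27.0 kcal/mol for the barrier in electronic energy above the separated molecules at ωB97M-V/def2-TZVP//B3LYP-D3(BJ)/def2-SVP in the gas phase proved 8.7 kcal/mol too high.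

Next comes the starting point. The two partners can also form a complex, and that minimum is a zero of its own. The same saddle point then carries a 24.1 kcal/mol barrier above the complex of the two partners, in electronic energy at ωB97M-V/def2-TZVP//B3LYP-D3(BJ)/def2-SVP in the gas phase. The distance between the two zeros can be read at the geometry's own level as well. Counted from the complex of the two partners the barrier in electronic energy at B3LYP-D3(BJ)/def2-SVP in the gas phase is 8.4 kcal/mol higher than counted from the separated molecules. One caution: in a basis of this size each partner borrows the other's basis functions once the two are close, which lowers the complex and the transition state by a few kcal/mol against the separated molecules (basis-set superposition).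

Now keep the structures fixed and change only the method. One set of structures, the saddle point and the minima on both sides as optimised at B3LYP-D3(BJ)/def2-SVP, gives a barrier in electronic energy above the separated molecules in the gas phase of 11.5 kcal/mol at B3LYP-D3(BJ)/def2-SVP, 17.1 kcal/mol at B3LYP-D3(BJ)/def2-TZVP, 9.4 kcal/mol at PBE0-D3(BJ)/def2-SVP, 17.3 kcal/mol at ωB97X-D/6-311+G(d,p) and 18.3 kcal/mol at ωB97M-V/def2-TZVP. Taking the first of these values as the reference, going from B3LYP-D3(BJ)/def2-SVP to B3LYP-D3(BJ)/def2-TZVP//B3LYP-D3(BJ)/def2-SVP, in electronic energy in the gas phase, raises the barrier, counted from the separated molecules, by 5.6 kcal/mol. In the next comparison, going from B3LYP-D3(BJ)/def2-SVP to PBE0-D3(BJ)/def2-SVP//B3LYP-D3(BJ)/def2-SVP, in electronic energy in the gas phase, lowers the barrier, counted from the separated molecules, by 2.1 kcal/mol. The last comparison is this: going from B3LYP-D3(BJ)/def2-SVP to ωB97X-D/6-311+G(d,p)//B3LYP-D3(BJ)/def2-SVP, in electronic energy in the gas phase, raises the barrier, counted from the separated molecules, by 5.8 kcal/mol.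

The surrounding medium comes last, and we stay with the geometry's own level for it. The barrier, counted from the separated molecules, rises by 2.0 kcal/mol on the way from the gas phase into a conductor-like polarizable continuum model of acetonitrile, at B3LYP-D3(BJ)/def2-SVP, in electronic energy, and the barrier, counted from the separated molecules, rises by 1.9 kcal/mol on the way from the gas phase into the SMD (solvation model based on density) continuum model of acetonitrile, at B3LYP-D3(BJ)/def2-SVP, in electronic energy. For the other solvent, the barrier, counted from the separated molecules, rises by 1.1 kcal/mol on the way from the gas phase into a conductor-like polarizable continuum model of toluene, at B3LYP-D3(BJ)/def2-SVP, in electronic energy, and the barrier, counted from the separated molecules, rises by 1.2 kcal/mol on the way from the gas phase into the SMD (solvation model based on density) continuum model of toluene, at B3LYP-D3(BJ)/def2-SVP, in electronic energy.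

Finally, where does the step lead? The path ends with a reaction energy that comes to -19.7 kcal/mol between the minima at the two ends of the path, in electronic energy at ωB97M-V/def2-TZVP//B3LYP-D3(BJ)/def2-SVP in the gas phase. The same two minima show a reaction energy that comes to -17.2 kcal/mol between the minima at the two ends of the path, in electronic energy at B3LYP-D3(BJ)/def2-SVP in the gas phase. The separate molecules show a reaction energy that comes to -28.6 kcal/mol between the separate, relaxed molecules of the two sides, in electronic energy at ωB97M-V/def2-TZVP//B3LYP-D3(BJ)/def2-SVP in the gas phase. The blind forecast of -17.0 kcal/mol for the reaction energy in electronic energy between the separate, relaxed molecules of the two sides at ωB97M-V/def2-TZVP//B3LYP-D3(BJ)/def2-SVP in the gas phase proved 11.6 kcal/mol too high.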